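`C[Si](C)(C)[c:9]1[cH:4][cH:8]oc(=O)[cH:1]1.FC(F)[C:6]#[CH:5]`

Take the two bonds that have to be made, C1-C5 and C8-C6, and find them in the reaction as drawn: `C[Si](C)(C)[c:9]1[cH:4][cH:8]oc(=O)[cH:1]1.FC(F)[C:6]#[CH:5]>>C[Si](C)(C)[C:9]1=[CH:4][C@H:8]2OC(=O)[C@@H:1]1[CH:5]=[C:6]2C(F)F`. As drawn, from left to right, this step is a Diels-Alder reaction of a 2-pyrone with an alkyne. What is the ring partner? You are looking at `C[Si](C)(C)[c:9]1[cH:4][cH:8]oc(=O)[cH:1]1`, a six-membered ring of five carbons and one oxygen, with a carbonyl group on the carbon beside that oxygen and a trimethylsilyl group on C9. And the other molecule? It is `[CH:5]#[C:6]C(F)F`, a terminal alkyne in which C5 carries a hydrogen and C6 carries a difluoromethyl group. Which end of the triple bond goes to which ring carbon? C5 bonds to C1, which carries a hydrogen and stands beside the carbonyl carbon. C6 bonds to C8, which carries a hydrogen and stands beside the ring oxygen. C9 and C4 link C1 to C8 along the carbon side of the ring. What must happen to the bonds along that side? You can read it off the two drawings: C1-C9 drops to a single bond, C4-C8 drops to a single bond, and C9-C4 rises to a double bond. On the alkyne, C5-C6 drops from a triple to a double bond. What do you get? The product is `C[Si](C)(C)[C:9]1=[CH:4][C@H:8]2OC(=O)[C@@H:1]1[CH:5]=[C:6]2C(F)F`, a bridged molecule: C1, C9, C4, C8, C6 and C5 make a ring of six carbons, and the ester link of carbonyl carbon and oxygen spans C1 and C8. You will see that C1 and C8 are drawn as stereocentres, each with its hydrogen. Barriers are told in electronic energy, at B3LYP-D3(BJ)/def2-SVP; the geometries are those optimised in the gas phase, and a solvent model enters by single-point energies on them; barriers are heights above the separated molecules. The barrier of this step is 14.3 kcal/mol in the gas phase, 15.0 kcal/mol in a conductor-like polarizable continuum model of toluene; that makes a shift of +0.7 kcal/mol. Looking at all 389 counted steps of this class, the shift of the barrier has +0.7 kcal/mol as its median and +0.3 kcal/mol to +1.2 kcal/mol as the span of eight in ten; this step belongs to those counted and lies within that span. With a further step of the class in view, the estimate of the barrier in the conductor-like model of toluene is the value in the gas phase plus 0.7 kcal/mol; that estimate has a margin of 0.5 kcal/mol, the span's greatest distance from the median; the margin takes up the spread of the shift: how near a continuum model comes to a real solvent is another matter; the margin of this class is larger than half of its median shift (0.5 kcal/mol against 0.7 kcal/mol): in eight of ten counted steps the barrier shifts the same way, by +0.3 kcal/mol at one end and +1.2 kcal/mol at the other. For the step at hand, 14.3 kcal/mol plus 0.7 kcal/mol gives 15.0 kcal/mol, the very value computed in the conductor-like model of toluene, to the tenth; had nothing been added, 0.7 kcal/mol would lie between the two.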